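Where between its two ends does the saddle point of this step lie?

The structures come first: `CCO[C:3](=[CH2:8])[N-:6][N+:1]#[C:9]C>>CCO[C:3]1=[N:6][N:1]=[C:9](C)[CH2:8]1`.

The step drawn here, read from left to right, is a 1,5-electrocyclisation of an N-vinyl nitrile imine.

Start on the left. C3 bears the ethoxy group, is double-bonded to the methylene end C8, and is singly bonded to N6. N6 carries the formal negative charge and N1 the formal positive charge. N1 is triply bonded to C9, and C9 bears the methyl group. The chain therefore runs C8, C3, N6, N1, C9, and its two carbon ends are the atoms that meet.

Now the right side. The product is a five-membered ring. One bond forms, C9-C8, and no bond breaks. The drawing also moves electrons along the chain: C3-C8 drops to a single bond, N6-C3 rises to a double bond, and C9-N1 goes from triple to double. So one new sigma bond comes with a reshuffling of every other bond in the ring except N6-N1, which is drawn single on both sides. What remains open is how these changes are spaced along the path, and what they cost.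

How close do the two carbon ends come at the saddle point? The optimised structure there has a single imaginary frequency of 406i cm-1. It places the two carbons at a C9-C8 distance of 2.49 Å at the transition state, against a C9-C8 distance of 1.51 Å at the product end of the path.

How much bonding joins them at that distance? For this question and the next, the bond orders are of Wiberg's kind, in the IAO basis and the charges are IAO charges, at B3LYP-D3(BJ)/def2-SVP. The calculation finds C9-C8 with a bond order of 0.29 at the transition state, and C9-C8 has made 24% of its change in bond order.

What has become of the chain by then? Its atoms are linked by C3-C8 with a bond order of 1.47, N6-C3 with a bond order of 1.26 and N6-N1 with a bond order of 1.32. At its end stands C9-N1 with a bond order of 2.10.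

That settles the opening question: this is an early transition state. As for the course of the changes, along the path the bonds change in one stage.

Does charge move on the two carbons that meet? The methylene end appears as C8 with a charge of -0.44 e at the reactant end of the path and C8 with a charge of -0.44 e at the transition state. Its partner appears as C9 with a charge of 0.02 e at the reactant end of the path and C9 with a charge of 0.08 e at the transition state.

How high is the climb, and how much does the answer depend on functional and basis set? Unless something else is named, an energy here is an electronic energy at ωB97M-V/def2-TZVP on geometries from B3LYP-D3(BJ)/def2-SVP in the gas phase, and a barrier is counted from the minimum at the reactant end of the path. On the geometries optimised at B3LYP-D3(BJ)/def2-SVP, the saddle point's and those of the minima on both sides, the barrier in electronic energy above the minimum at the reactant end of the path in the gas phase comes to 14.0 kcal/mol at B3LYP-D3(BJ)/def2-SVP, 13.1 kcal/mol at B3LYP-D3(BJ)/def2-TZVP, 14.2 kcal/mol at PBE0-D3(BJ)/def2-SVP, 13.2 kcal/mol at ωB97X-D/6-311+G(d,p) and 11.9 kcal/mol at ωB97M-V/def2-TZVP.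

Does a surrounding continuum shift this climb? Going from the gas phase to the SMD (solvation model based on density) continuum model of acetonitrile at B3LYP-D3(BJ)/def2-SVP, in electronic energy, moves the barrier, counted from the reactant at its lowest located minimum, by 0.4 kcal/mol, which counts as about the same.

Where does the step end? The ring closure arrives at a -55.7 kcal/mol reaction energy in electronic energy between the minima at the two ends of the path at ωB97M-V/def2-TZVP//B3LYP-D3(BJ)/def2-SVP in the gas phase.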